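`N#CC[C:9]#[N+:8][S-:2].C[CH:3]=[O:7]`

Reading the drawing: C9 of the nitrile sulfide carries a cyanomethyl group, and C3 of acetaldehyde carries a methyl group and a hydrogen. The reaction as drawn is `N#CC[C:9]#[N+:8][S-:2].C[CH:3]=[O:7]>>C[C@H:3]1[C:9](CC#N)=[N:8][S:2][O:7]1`. The step drawn here, read from left to right, is a 1,3-dipolar cycloaddition of a nitrile sulfide to a carbonyl group. This way round is one of two ways in which these two partners could add; calculation alone does not settle which way such partners take in an experiment. The nitrile sulfide is the chain C9, N8, S2, with a triple bond C9-N8, a formal positive charge on N8 and a formal negative charge on S2. Acetaldehyde brings the double bond C3-O7. C9-C3 forms between the two carbons, and S2-O7 forms between sulfur and oxygen. C9-N8 becomes a double bond as drawn, and C3-O7 drops to a single bond. New in the product is a five-membered ring of C3, C9, N8, S2 and O7, with no formal charges left; C3 is now a stereocentre, and S2 bears single bonds to N8 and O7. Geometries from B3LYP-D3(BJ)/def2-SVP; on them electronic energies in the gas phase, barriers from the separated molecules. This step's barrier is 11.9 kcal/mol at B3LYP-D3(BJ)/def2-SVP and 16.3 kcal/mol at ωB97M-V/def2-TZVP: it moves by +4.4 kcal/mol. In its class 52 steps are computed alike, median move +3.0 kcal/mol; eight of ten are found in the span from +2.0 kcal/mol to +4.0 kcal/mol: this step lies over the upper end of that span. What carries over to a next step computed alike is the barrier at B3LYP-D3(BJ)/def2-SVP plus the class's median, with an allowance of 1.0 kcal/mol, as an estimate of the barrier at ωB97M-V/def2-TZVP: among the steps counted the allowance covered eight of ten or more. Before anything is added, this step's two barriers stand 4.4 kcal/mol apart; once the median is added the distance is 1.4 kcal/mol (the sum: 14.9 kcal/mol): outside the allowance. This step is not among the 52 steps counted.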